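The forecaster's first thought on seeing `Cl[C:5]([CH:9]=[CH2:4])=[CH2:7].c1cncc(C[CH:8]=[O:1])c1>>Cl[C:5]1=[CH:9][CH2:4][C@H:8](Cc2cccnc2)[O:1][CH2:7]1` was that the carbonyl group should be the electron-poor side, with C8 as its electrophilic centre. The step drawn here, read from left to right, is a hetero-Diels-Alder reaction of a diene with a heterodienophile. Partner A is `[CH2:4]=[CH:9][C:5](=[CH2:7])Cl`, which bears C4, C5, C7 and C9, and partner B is `[O:1]=[CH:8]Cc1cccnc1`, which bears O1 and C8. What can be read off the drawing before any energy is asked for? The new bonds are C4-C8 and C7-O1, and a six-membered ring closes on them. C9-C5 rises to a double bond, while C4-C9, C5-C7 and C8-O1 each drop to a single bond. The chlorine stays on C5.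

From these structures alone, what could be said of the new bonds? The forecaster reasoned that C4-C8 would be more advanced than C7-O1, and that C7-O1 would remain the longer forming bond. It thought the gap in distances should be compressed, since a carbon-oxygen bond would be intrinsically the shorter. What of the height of the barrier? The forecaster thought the chlorine on C5 would lower the nucleophilicity of the diene by inductive withdrawal. It reasoned that an unactivated aldehyde would add to this loss and make the step sluggish. And where on the path should the saddle point lie? The forecaster expected it to sit around the middle, since the carbon-oxygen double bond would be strong and the reaction only moderately exothermic.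

Each of these claims needs a number, and a number needs a convention. The level is ωB97M-V/def2-TZVP//B3LYP-D3(BJ)/def2-SVP in the gas phase, the energies are given in electronic energy and a barrier is counted from the separated molecules, unless something else is named. What is the overall balance between the two sides of the drawing? The calculation finds a reaction energy that comes to -29.7 kcal/mol in electronic energy between the separate, relaxed molecules of the two sides at ωB97M-V/def2-TZVP//B3LYP-D3(BJ)/def2-SVP in the gas phase. And how high is the pass between them? One set of structures, the saddle point and the minima on both sides as optimised at B3LYP-D3(BJ)/def2-SVP, gives a barrier in electronic energy above the separated molecules in the gas phase of 17.4 kcal/mol at B3LYP-D3(BJ)/def2-SVP, 28.8 kcal/mol at B3LYP/6-31G(d), 23.5 kcal/mol at M06-2X/6-311+G(d,p), 20.9 kcal/mol at M06-2X/6-31G(d) and 25.0 kcal/mol at ωB97M-V/def2-TZVP. The blind forecast of 27.0 kcal/mol for the barrier in electronic energy above the separated molecules at ωB97M-V/def2-TZVP//B3LYP-D3(BJ)/def2-SVP in the gas phase lies 2.0 kcal/mol over the calculated value and counts as a hit.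

What does that climb consist of? The electronic distortion energy of partner B at B3LYP-D3(BJ)/def2-SVP in the gas phase, 14.5 kcal/mol, is smaller than that of partner A, 27.0 kcal/mol. Next comes an electronic interaction energy of -24.0 kcal/mol between the two distorted partners at the transition state at B3LYP-D3(BJ)/def2-SVP in the gas phase. Does the path pause anywhere on the way over? The path has a single stage.

The geometry comes next, one bond at a time, starting with the bond to the carbonyl carbon. The optimised structure has a C4-C8 distance of 2.05 Å at the transition state and a C4-C8 distance of 1.55 Å at the product end of the path. The blind forecast of 2.08 Å for C4-C8 at the transition state is 0.03 Å longer than the calculated value and counts as a hit. The bond to oxygen needs the same two figures. Here the computed path has a C7-O1 distance of 2.03 Å and a C7-O1 distance of 1.42 Å at the product end of the path. The blind forecast of 2.22 Å for C7-O1 at the transition state is 0.19 Å longer than the calculated value.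

A distance does not tell how much bond is there, so a second measure is needed. The bond orders are of Wiberg's kind, in the IAO basis and the charges are IAO charges, at B3LYP-D3(BJ)/def2-SVP. The saddle point carries a C4-C8 bond order of 0.46 at the transition state and a C7-O1 bond order of 0.36. What has happened meanwhile to the bonds of the old framework? Its computed values are a C9-C5 bond order of 1.38, a C4-C9 bond order of 1.42 and a C5-C7 bond order of 1.45, and the carbonyl group stands at a C8-O1 bond order of 1.44.

Which frontier orbitals face each other across the smaller gap? The gap from the HOMO of partner A to the LUMO of partner B at B3LYP-D3(BJ)/def2-SVP, 5.4 eV, is smaller than the gap from the HOMO of partner B to the LUMO of partner A at B3LYP-D3(BJ)/def2-SVP, 5.8 eV. Which way has charge moved by the top of the pass? Partner A has given up 0.20 e of charge at the transition state, and partner B has taken up 0.20 e of charge at the transition state.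

One question remains: how far along the path does the saddle point stand? C4-C8 has covered 47% of the way to its product bond order at the transition state, and C7-O1 has covered 37% of the way to its product bond order. The two forming bonds have made 42% of their change in bond order on average. The blind forecast that the transition state would be central holds: the saddle point is central.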